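Which bonds does the step `[CH2:5]=[N+:3]=[N-:8].COC[CH:6]=[CH2:4]>>COC[C@H:6]1[CH2:5][N:3]=[N:8][CH2:4]1` form, and which molecule stands on each side? On the left stand two molecules. In diazomethane, C5 carries two hydrogens, N3 is the central nitrogen with a positive formal charge, and N8 is the terminal nitrogen with a negative formal charge. In allyl methyl ether, C4 is a methylene end with two hydrogens, and C6 bears one hydrogen and a methoxymethyl group. As drawn, from left to right, this step is a 1,3-dipolar cycloaddition of a diazo compound to an alkene. Two new bonds appear on the product side: C5-C6 forms, and N8-C4 forms. C5-N3 drops to a single bond. C6-C4 drops to a single bond. The right side holds one molecule, a five-membered ring running through C6, C5, N3, N8 and C4, with a nitrogen-nitrogen double bond. It carries no formal charges, and the methoxymethyl group stands on the ring at C6, which is drawn with a stereo mark but is not a stereocentre, as only the labels tell its two ring arms apart. Electronic energies in the gas phase are used throughout; one set of geometries, optimised at B3LYP-D3(BJ)/def2-SVP, serves both levels; each reaction energy is taken between the separate, relaxed molecules of the two sides. This step's reaction energy is -30.3 kcal/mol at B3LYP/def2-SVP and -35.4 kcal/mol at B3LYP-D3(BJ)/def2-SVP; that is a shift of -5.1 kcal/mol. Over 719 counted steps of this class, the shift has a median of -7.8 kcal/mol, eight of ten from -9.7 kcal/mol to -6.3 kcal/mol; this step is among those counted and lies over that span. For a further step in this class, take 7.8 kcal/mol off its reaction energy at B3LYP/def2-SVP to estimate the one at B3LYP-D3(BJ)/def2-SVP, allowing 1.9 kcal/mol (how far the span above reaches from its median); that margin is on the change of level alone. This step by the rule: -30.3 kcal/mol less 7.8 kcal/mol comes to -38.1 kcal/mol, against -35.4 kcal/mol at B3LYP-D3(BJ)/def2-SVP; 2.7 kcal/mol apart, outside the margin.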